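`C[N-:8][N+:7]#[C:4]c1cccc(F)c1.FC(F)(F)[N:1]=[CH2:2]`

Let us start with the ring in which the bonds change: five atoms, C4, N7, N8, C2 and N1, in the step `C[N-:8][N+:7]#[C:4]c1cccc(F)c1.FC(F)(F)[N:1]=[CH2:2]>>C[N:8]1[N:7]=[C:4](c2cccc(F)c2)[N:1](C(F)(F)F)[CH2:2]1`. The step drawn here, read from left to right, is a 1,3-dipolar cycloaddition of a nitrile imine to an imine. Here partner A is `C[N-:8][N+:7]#[C:4]c1cccc(F)c1`, which bears C4, N7 and N8, and partner B is `[CH2:2]=[N:1]C(F)(F)F`, which bears N1 and C2.

Let us read the drawing slowly. Two bonds form, C4-N1 and N8-C2, and they close the ring. C4-N7 goes from triple to double as drawn, and N1-C2 drops to a single bond. What sits on the reacting atoms? C4 carries a fluorophenyl ring, N8 a methyl group and N1 a trifluoromethyl group, while C2 is a methylene end.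

That leaves us with open questions on the board. How long is each new bond at the saddle point? Where does that point lie between the two ends of the path? Which partner gives up electrons, and what does it cost to bend each one into shape? How high is the barrier, and where does the step end?

We take the lengths to begin with. The optimised structure has 2.39 Å for C4-N1 and 2.15 Å for N8-C2 at the transition state. In the finished ring, the calculation has C4-N1 at 1.44 Å at the product end of the path and N8-C2 at 1.46 Å.

Now we turn to the bonding. Charges are IAO charges and bond orders are Wiberg bond orders in the IAO basis, at B3LYP-D3(BJ)/def2-SVP. How far has each new bond come at the saddle point? Here C4-N1 has covered 16% of the way to its product bond order at the transition state, and N8-C2 has covered 29% of the way to its product bond order. On average the two forming bonds stand at 23% of their change in bond order, and the saddle point is early. Among the bonds already present, the same structure has C4-N7 with a bond order of 2.14 at the transition state, N1-C2 with a bond order of 1.60 and N8-N7 with a bond order of 1.38.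

Which way does the charge go? In the calculation, partner A has given up 0.19 e of charge at the transition state, and partner B has taken up 0.19 e of charge at the transition state. The frontier orbitals offer two pairings to compare: the gap from the HOMO of partner B to the LUMO of partner A at B3LYP-D3(BJ)/def2-SVP, 6.7 eV, is larger than the gap from the HOMO of partner A to the LUMO of partner B at B3LYP-D3(BJ)/def2-SVP, 4.3 eV.

Now for the energies. Unless the sentence names something else, read every energy as electronic energy at ωB97M-V/def2-TZVP on geometries from B3LYP-D3(BJ)/def2-SVP in the gas phase and every barrier as measured from the complex of the two partners. We take the cost of bending to begin with: the electronic distortion energy of partner A at B3LYP-D3(BJ)/def2-SVP in the gas phase, 10.4 kcal/mol, is larger than that of partner B, 5.5 kcal/mol. Against that cost stands an electronic interaction energy of -23.1 kcal/mol between the two distorted partners at the transition state at B3LYP-D3(BJ)/def2-SVP in the gas phase.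

How high is the step itself? The climb comes out as a barrier of 3.3 kcal/mol at ωB97M-V/def2-TZVP//B3LYP-D3(BJ)/def2-SVP in the gas phase, in electronic energy, above the complex of the two partners. Where does the path end? Beyond the saddle point comes a reaction energy of -58.8 kcal/mol at ωB97M-V/def2-TZVP//B3LYP-D3(BJ)/def2-SVP in the gas phase, in electronic energy, between the minima at the two ends of the path.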